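`FC(F)(F)[C:4]#[N+:6][O-:9].CCS(=O)(=O)[C:2]#[N:5]`

Take the drawn structures first, and ask what sits on or next to the atoms that react. One partner is the same in all five members, `CCS(=O)(=O)[C:2]#[N:5]`: its carbon C2 carries the ethylsulfonyl group and is triply bonded to N5. The other partner holds a chain of three atoms, with C4 triply bonded to N6 and N6 singly bonded to O9, and C4 carries the group that varies. The labelled reaction of the trifluoromethyl member lays out what has to happen: `FC(F)(F)[C:4]#[N+:6][O-:9].CCS(=O)(=O)[C:2]#[N:5]>>CCS(=O)(=O)[c:2]1[o:9][n:6][c:4](C(F)(F)F)[n:5]1`.

What does that drawing demand? C4-N5 and O9-C2 are the two new bonds, and no bond is drawn as breaking. C4-N6 and N5-C2 are drawn as triple bonds on the left and as ring bonds on the right. At the transition state the reacting atoms form a ring of five atoms: C2, O9, N6, C4 and N5.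

What differs from member to member? One thing: the group on C4, and it sits directly on an atom that takes up a new bond. The second partner is `[O-:9][N+:6]#[C:4]C(F)(F)F` in the trifluoromethyl member, `C=C[C:4]#[N+:6][O-:9]` in the vinyl member, `C[C:4]#[N+:6][O-:9]` in the methyl member, `[O-:9][N+:6]#[C:4]Br` in the bromo member and `[CH:4]#[N+:6][O-:9]` in the hydrogen member. The members can be sorted by the atom bonded to C4. Three of them attach their group through carbon: the trifluoromethyl group has three fluorines on that carbon, the vinyl group has a double bond from that carbon to a terminal carbon, and the methyl group has three hydrogens there. The bromo member has bromine on C4, and the hydrogen member has hydrogen. The ring size, the atoms that take up the new bonds and the ethylsulfonyl group on C2 stay the same throughout.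

That sorting is drawn, and a drawing settles nothing about energy. How high is each barrier? Do the three carbon groups stand together, or do members from different sorts share a height? A height needs a definition before it can be quoted: barriers are counted from the separated molecules; unless something else is named they are given in electronic energy, in the gas phase, at ωB97M-V/def2-TZVP//B3LYP-D3(BJ)/def2-SVP. With that settled, all five can stand in one line. In rising order of the barrier in electronic energy above the separated molecules at ωB97M-V/def2-TZVP//B3LYP-D3(BJ)/def2-SVP in the gas phase: the methyl member, 8.2 kcal/mol, and the vinyl member, 8.2 kcal/mol, and the bromo member, 8.8 kcal/mol, about the same; the trifluoromethyl member, 11.5 kcal/mol, and the hydrogen member, 12.1 kcal/mol, about the same.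

How wide is the whole span? The calculation finds a range of 3.9 kcal/mol between the lowest and the highest value of the barrier in electronic energy above the separated molecules at ωB97M-V/def2-TZVP//B3LYP-D3(BJ)/def2-SVP in the gas phase in the series. And what does the second method in the calculation give for the span? It comes to a range of 3.9 kcal/mol between the lowest and the highest value of the barrier in electronic energy above the separated molecules at B3LYP-D3(BJ)/def2-SVP in the gas phase in the series.

A span describes the barriers and says nothing yet about what changes alongside them. A careful reader takes the candidates one at a time. The products differ in the same place as the reactants, and each holds the same ring of five atoms. What energy does each ring closure come to? In rising order of the reaction energy in electronic energy between the separate, relaxed molecules of the two sides at ωB97M-V/def2-TZVP//B3LYP-D3(BJ)/def2-SVP in the gas phase: the bromo member, -66.7 kcal/mol; the trifluoromethyl member, -64.4 kcal/mol; the vinyl member, -62.7 kcal/mol, and the methyl member, -62.5 kcal/mol, about the same; the hydrogen member, -61.2 kcal/mol. Does the reaction energy go along with the barrier here? Among the five members, in four of the six pairs that differ in both, the lower barrier in electronic energy above the separated molecules at ωB97M-V/def2-TZVP//B3LYP-D3(BJ)/def2-SVP in the gas phase goes with the lower reaction energy between the separate, relaxed molecules of the two sides, in the other two with the higher: the two do not go one way together.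

The next thing to look at is the transition state itself. Any statement about how far a bond has come needs a scale: by bond order is meant the Wiberg bond order in the IAO basis, at B3LYP-D3(BJ)/def2-SVP. Where on the path does the transition state lie? The transition state is early in all five members.

How do the two new bonds share the change, member by member? C4-N5 stands at 26% of its change in bond order at the transition state of the trifluoromethyl member, and O9-C2 stands at 16% of its change in bond order. The same pair of bonds can be read in a second member: C4-N5 stands at 26% of its change in bond order at the transition state of the hydrogen member, and O9-C2 stands at 18% of its change in bond order. A third member supplies the pair again: C4-N5 stands at 25% of its change in bond order at the transition state of the vinyl member, and O9-C2 stands at 20% of its change in bond order. For the two members left, the calculation offers a direct statement: at the transition state of the methyl member, C4-N5 and O9-C2 are about equally far along, and at the transition state of the bromo member, C4-N5 and O9-C2 are about equally far along. Can all five be put on one scale of evenness? In rising order of the synchronicity at the transition state: the trifluoromethyl member, 0.77, and the hydrogen member, 0.82, about the same; the vinyl member, 0.89, and the bromo member, 0.90, and the methyl member, 0.92, about the same.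

One quantity remains to be tested, and the drawing points to where it sits. O9-C2 is the new bond that leaves C4 out, with C2 on the partner that never varies. How long is that contact at the saddle point in each member? The optimised structures have O9-C2 at 2.34 Å at the transition state of the trifluoromethyl member, O9-C2 at 2.19 Å at the transition state of the vinyl member and O9-C2 at 2.17 Å at the transition state of the methyl member. The two remaining structures have O9-C2 at 2.21 Å at the transition state of the bromo member and O9-C2 at 2.26 Å at the transition state of the hydrogen member. Does that distance go along with the barrier here? Among the five members, in every pair that differs in both, the lower barrier in electronic energy above the separated molecules at ωB97M-V/def2-TZVP//B3LYP-D3(BJ)/def2-SVP in the gas phase goes with the shorter O9-C2 distance at the transition state.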